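What could the forecaster see? Two drawn molecules, the drawn product, and the list of bonds that change. No number from any calculation. I start where it started.

I read the structures myself. Partner A is `C=C[CH:9]=[C:3]=O`, which bears C3 and C9, and partner B is `[CH:2]1=[CH:7]OCC1`, which bears C2 and C7. In `C=C[CH:9]=[C:3]=O` the carbon C3 is doubly bonded to an oxygen on one side and to C9 on the other. C9 carries a vinyl group. In `C1C[CH:2]=[CH:7]O1` the carbon C7 is bonded to the ring oxygen, and C2 is its doubly bonded neighbour. That ring has five atoms. The product is `C=C[C@H:9]1[C:3](=O)[C@@H:2]2CCO[C@H:7]12`. C3-C2 forms. C9-C7 forms. C9-C3 drops to a single bond. C2-C7 drops to a single bond. So a ring of four carbons closes, and it keeps the ketone at C3.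

Now the reasoning I have to retell. The forecaster reasoned that partner A would react through C3, its electrophilic centre. It reasoned that the ring oxygen of partner B would push electron density onto C2. The forecaster concluded that C3-C2 should drive the step. It expected C9-C7 to close afterwards, once positive charge at C7 and negative charge at C9 had built up. The forecaster pictured a short C3-C2 contact at the saddle point, and it pictured a long C9-C7 gap beside it. On the barrier, the forecaster argued that the oxygen on C7 should make the climb easier than for a plain alkene. It thought that the vinyl group on C9 would spread the charge there yet also steady partner A. It expected a cost in free energy for bringing two molecules into one. On position, the forecaster reasoned that only one new bond would be substantially made and that partner A would still keep its shape. It therefore expected an early transition state.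

That is the forecast. I move on to the computed geometry, one bond at a time.

I take the bond between C3 and C2. The optimised saddle point has C3-C2 at 1.83 Å at the transition state. On this length, the forecast of 1.85 Å for C3-C2 is 0.02 Å longer than the calculated value and counts as a hit. For scale, the path ends with C3-C2 at 1.53 Å at the product end of the path.

Next the other contact. At the same saddle point I find C9-C7 at 2.92 Å at the transition state. The forecast of 2.70 Å for C9-C7 is 0.22 Å shorter than the calculated value. The finished ring has C9-C7 at 1.57 Å at the product end of the path.

How far have the bonds come? I need a convention before I answer: the charges are IAO charges and the bond orders are of Wiberg's kind, in the IAO basis, at B3LYP-D3(BJ)/def2-SVP. With that fixed, C3-C2 stands at 56% of its change in bond order at the transition state. And C9-C7 stands at 10% of its change in bond order. Over both, the two forming bonds have made 33% of their change in bond order on average. Where does that put the saddle point on the path? The blind forecast that the transition state would be early holds: the saddle point is early.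

Does charge move between the partners? In the calculation, partner A has taken up 0.36 e of charge at the transition state.

Now the energies. One convention for them: what follows is free energy (low modes after Grimme, 1 atm) at ωB97M-V/def2-TZVP on geometries from B3LYP-D3(BJ)/def2-SVP in the gas phase wherever nothing else is named, with each barrier counted from the separated molecules. I look at the cheap electronic breakdown before the free energy. The 24.2 kcal/mol of electronic energy to distort partner A, the 8.4 kcal/mol of electronic energy to distort partner B and the electronic interaction energy of -24.7 kcal/mol between them add up to the barrier of 7.9 kcal/mol in electronic energy above the separated molecules at B3LYP-D3(BJ)/def2-SVP in the gas phase.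

What does the product offer? The calculation finds a -7.2 kcal/mol reaction energy in free energy (low modes after Grimme, 1 atm) between the separate, relaxed molecules of the two sides at ωB97M-V/def2-TZVP//B3LYP-D3(BJ)/def2-SVP in the gas phase.

The climb itself is left. It comes out as a barrier in free energy (low modes after Grimme, 1 atm) above the separated molecules at ωB97M-V/def2-TZVP//B3LYP-D3(BJ)/def2-SVP in the gas phase that comes to 28.9 kcal/mol. Against that number, the blind forecast of 23.0 kcal/mol for the barrier in free energy (low modes after Grimme, 1 atm) above the separated molecules at ωB97M-V/def2-TZVP//B3LYP-D3(BJ)/def2-SVP in the gas phase lies 5.9 kcal/mol under the calculated value.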